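The question: which bonds are new and which are changed, between which atoms, in the reaction `COC(=O)[N-:9][N+:8](C)=[CH2:4].c1cc([C:3]#[CH:7])co1>>COC(=O)[N:9]1[N:8](C)[CH2:4][C:3](c2ccoc2)=[CH:7]1`?

The groups at the reacting atoms can be read off the two structures. In `COC(=O)[N-:9][N+:8](C)=[CH2:4]`, N9 carries the formal negative charge and a methoxycarbonyl group, and its neighbour N8 carries the formal positive charge, a methyl group and a double bond to the methylene carbon C4. In `c1cc([C:3]#[CH:7])co1`, the terminal alkyne carbon C7 bears one hydrogen, and C3, joined to C7 by a triple bond, bears a furan ring, attached through a ring carbon one atom removed from the ring oxygen.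

As drawn, from left to right, this step is a 1,3-dipolar cycloaddition of an azomethine imine to an alkyne.

Two bonds form. The new bond C4-C3 joins the methylene end of the azomethine imine to the alkyne carbon that bears the furan ring. The new bond N9-C7 joins the nitrogen with the methoxycarbonyl group to the alkyne carbon that bears the hydrogen. The double bond C4-N8 drops to a single bond, and the triple bond C3-C7 drops to a double bond. No pair of bonded atoms comes apart.

The product is `COC(=O)[N:9]1[N:8](C)[CH2:4][C:3](c2ccoc2)=[CH:7]1`, and it carries no formal charge. It contains a five-membered ring in which the two nitrogens are neighbours. In this ring, C4 is a methylene carbon between N8 and C3, C3 holds the furan ring as its substituent, and C7 bears one hydrogen and is bonded to N9.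

Both levels are run on one set of geometries, from B3LYP-D3(BJ)/def2-SVP; by reaction energy is meant the difference between the separate, relaxed molecules of the two sides; electronic energies in the gas phase are used throughout. This step's reaction energy is -69.7 kcal/mol at B3LYP-D3(BJ)/def2-SVP and -61.1 kcal/mol at B3LYP-D3(BJ)/def2-TZVP; the shift is +8.6 kcal/mol. Over 448 counted steps of this class, shifts run from +8.2 kcal/mol to +10.2 kcal/mol in eight cases of ten, with a median of +9.2 kcal/mol; not among those counted, this step lies inside that span. On a further step of the class, the class's rule gives that step's reaction energy at B3LYP-D3(BJ)/def2-TZVP as the one at B3LYP-D3(BJ)/def2-SVP plus 9.2 kcal/mol, with a margin of 1.0 kcal/mol, as far as that span reaches from the median; the margin is on the shift between the two levels alone, not on how accurate either level is. Applied to this step, the rule turns -69.7 kcal/mol into -60.5 kcal/mol (plus 9.2 kcal/mol), against -61.1 kcal/mol at B3LYP-D3(BJ)/def2-TZVP, 0.6 kcal/mol away, inside the margin; without the median shift the two values lie 8.6 kcal/mol apart.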